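What happens, bond by bond, on the way from `OCC(F)F` and `C=NC(C)C` to `O=CC(F)F` and `CNC(C)C`?

Good question; let us read the structures. We begin at the reactant end of the path, where the two molecules stand as drawn: `FC(F)[CH2:7][OH:5].CC(C)[N:3]=[CH2:1]>>FC(F)[CH:7]=[O:5].CC(C)[NH:3][CH3:1]`. The step drawn here, read from left to right, is an uncatalysed transfer of two hydrogens from an alcohol to an imine.

Read the left side atom by atom. In the alcohol, O5 carries H5, and C7 carries O5, H7, a second hydrogen and the difluoromethyl group. In the imine, C1 is a methylene end joined by a double bond to N3, and N3 also bears the isopropyl group. Now read the right side. The former H5 sits on N3 and the former H7 sits on C1, so O5-H5 and H7-C7 break, while H5-N3 and H7-C1 form. C7-O5 rises to a double bond and C1-N3 drops to a single bond, so the alcohol has become an aldehyde and the imine an amine. Notice where the hydrogens start and finish: O5 and C7 are bonded to each other, and so are N3 and C1.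

Two conventions come next. The setting, unless another is named: electronic energy, B3LYP-D3(BJ)/def2-SVP, the gas phase, with a barrier measured from the complex of the two partners. Charges are IAO charges and bond orders are Wiberg bond orders in the IAO basis.

Now put your eye on H5, between O5 and N3, and on H7, between C7 and C1. In the calculation, once 24% of the stretch of the path in which the bonds change lies behind, the electronic energy at B3LYP-D3(BJ)/def2-SVP in the gas phase has come to 25.8 kcal/mol above the complex of the two partners; H7-C1 measures 1.77 Å (bond order 0.12), H5-N3 measures 1.30 Å (0.40), H7-C7 measures 1.14 Å (0.81), O5-H5 measures 1.19 Å (0.49).

Where does the transition state lie? The transition state is reached at 45% of the stretch of the path in which the bonds change. How high does it stand? The calculation gives a 32.0 kcal/mol barrier above the complex of the two partners, in electronic energy at B3LYP-D3(BJ)/def2-SVP in the gas phase. Beside that value stands a 38.8 kcal/mol barrier above the complex of the two partners, in electronic energy at ωB97M-V/def2-TZVP//B3LYP-D3(BJ)/def2-SVP in the gas phase.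

How far have the four bonds gone at that point? At the transition state the four forming and breaking bonds stand, on average, at 54% of their change in bond order; under 40% counts as early and over 60% as late, so it is central; the per cent of the stretch measures something else, the place on the way. How do O5-H5 and H7-C7 compare there? O5-H5 is further along than H7-C7 at the transition state, and at the transition state, H7-C7 is less advanced than H5-N3.

Do the bonds change together or one after the other? Along the path O5-H5 changes before H7-C7, and along the path H5-N3 changes before H7-C1. As places on the path, O5-H5 has made half of its change by 30% of the stretch of the path in which the bonds change, and H7-C7 has made half of its change by 53% of that stretch. The path runs in one stage.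

Turn again to H7 and H5, now on the descent from the transition state. On the computed path, once 73% of the stretch of the path in which the bonds change lies behind, the electronic energy at B3LYP-D3(BJ)/def2-SVP in the gas phase has come to 21.4 kcal/mol above the complex of the two partners; H7-C1 measures 1.17 Å (bond order 0.76), H5-N3 measures 1.02 Å (0.83), H7-C7 measures 1.67 Å (0.16), O5-H5 measures 1.74 Å (0.07).

Note that the point at 73% of that stretch is not the path's end: its energy stands 11.2 kcal/mol above the minimum at the product end of the path. Last comes a reaction energy that comes to 10.2 kcal/mol between the minima at the two ends of the path, in electronic energy at B3LYP-D3(BJ)/def2-SVP in the gas phase.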